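`CC(=O)OC[C:2]1=[CH:8][C@H:3](C)[S:6](=O)(=O)[CH2:7]1>>CC(=O)OC[C:2](/[CH:8]=[CH:3]/C)=[CH2:7].O=[S:6]=O`

`C[Si](C)(C)[C:2]1=[CH:8][C@@H:3](C)[S:6](=O)(=O)[CH2:7]1>>C[Si](C)(C)[C:2](/[CH:8]=[CH:3]/C)=[CH2:7].O=[S:6]=O`

As drawn, from left to right, either reaction is a cheletropic loss of sulfur dioxide from a 3-sulfolene to a diene.

Same in the acetoxymethyl member and the trimethylsilyl member: a five-membered ring of four carbons and one sulfur, with two oxo oxygens on the sulfur and one ring double bond. Going round the ring, S6 is bonded to C3 and C7. C3 is a stereocentre carrying a methyl group and one hydrogen, C8 carries one hydrogen, C7 carries two, and C2 and C8 share the double bond. Both carbon-sulfur bonds of the ring break, C3-S6 and C7-S6, and no new bond forms between atoms that started apart. C8-C2 drops to a single bond. C3-C8 and C2-C7 each rise to a double bond. The one group that differs stands on C2. In the acetoxymethyl member, a methylene carbon links C2 to the oxygen of an acetate ester. In the trimethylsilyl member, C2 is bonded directly to a silicon carrying three methyl groups. C2 loses no bond to any atom and is next to C7, a carbon that loses its bond to S6. The products are sulfur dioxide, holding S6 and its two oxygens, and an open-chain diene. In the diene, C7 is a terminal methylene, C2 keeps the group, and C3 keeps the methyl, drawn trans across C3-C8.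

One set of geometries, from B3LYP-D3(BJ)/def2-SVP, serves both kinds of energy, and the harmonic frequencies come from there too; the level B3LYP-D3(BJ)/def2-SVP and the gas phase apply to every barrier here; a barrier means, for both members, the height above the reactant at its lowest located minimum; at 1.0 kcal/mol or less a gap counts as too close to call; for the free energies every molecule counts as an ideal gas at 1 atm and 298.15 K.

The acetoxymethyl member comes to a barrier of 16.2 kcal/mol in electronic energy, the trimethylsilyl member to one of 18.8 kcal/mol, a gap of 2.6 kcal/mol with the acetoxymethyl member as the lower.

For the acetoxymethyl member the barrier in free energy is 15.0 kcal/mol, for the trimethylsilyl member it is 16.6 kcal/mol; between the two lies a gap of 1.6 kcal/mol, the acetoxymethyl member being the lower.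

From electronic energy to free energy the acetoxymethyl member's barrier moves by -1.2 kcal/mol and the trimethylsilyl member's by -2.2 kcal/mol; the gap, the trimethylsilyl member's barrier less the acetoxymethyl member's, goes from +2.6 kcal/mol to +1.6 kcal/mol: a move of 1.0 kcal/mol.

Over 397 counted pairs, made of 293 reactions of this class, the median size of a barrier's move is 2.5 kcal/mol, that of a gap's move 0.4 kcal/mol; 1.2 kcal/mol or less is the move of eight gaps in ten; the order that is called in electronic energy, in 225 pairs, stands in free energy in 179, is turned round in none and is too close to call in 46; this pair is one of those counted.

When a further pair of the class is taken up, the gap in free energy is usually found within 1.2 kcal/mol of the gap in electronic energy; the barriers themselves move at least twice as far: 2.5 kcal/mol in the median against 0.4 kcal/mol; the 1.2 kcal/mol comes from the spread of the gaps' moves and says nothing of the error of the harmonic treatment.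

Here the gap moves by 1.0 kcal/mol, which is within the allowance of 1.2 kcal/mol; the order of the two holds, with the acetoxymethyl member the lower in electronic energy as in free energy.

How often such an estimate holds was counted on some computed cases of the class; for further cases it may hold less often.

With the geometries unchanged, a better level, ωB97M-V/def2-TZVP, gives electronic barriers of 30.7 kcal/mol for the acetoxymethyl member and 33.2 kcal/mol for the trimethylsilyl member.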